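`C[C:7]#[N+:2][S-:6].COC[C:4](c1ncco1)=[O:8]>>COC[C@:4]1(c2ncco2)[S:6][N:2]=[C:7](C)[O:8]1`

`N#CC[C:7]#[N+:2][S-:6].COC[C:4](c1ncco1)=[O:8]>>COC[C@:4]1(c2ncco2)[S:6][N:2]=[C:7](CC#N)[O:8]1`

Taken from left to right as drawn, the one reaction is a 1,3-dipolar cycloaddition of a nitrile sulfide to a carbonyl group and so is the other.

The single change between the two structures is the group on C7: a methyl group in the methyl member, a cyanomethyl group in the cyanomethyl member. On the left-hand side of each reaction stand two molecules. One is a nitrile sulfide, a chain of C7, N2 and S6 with a triple bond C7-N2, a formal positive charge on N2 and a formal negative charge on S6. The other, identical in both members, is a ketone whose carbonyl carbon C4 carries a methoxymethyl group and an oxazole ring and is double-bonded to O8. On the right-hand side stands one molecule with a five-membered ring of C4, S6, N2, C7 and O8, and it carries no formal charges. Two bonds form in both members: C7-O8 and S6-C4. O8-C4 drops to a single bond, and C7-N2, triple on the left-hand side, is drawn double on the right-hand side. None of the bonds between these atoms is gone on the right-hand side. On both sides the varied group is attached directly to C7, an atom whose bonds change: on the left-hand side at the end of the chain opposite S6, on the right-hand side as a substituent of the ring, with C7 between O8 and N2. In the cyanomethyl member a methylene carbon is the atom on C7, and the cyano group stands on that methylene carbon, one atom away from C7 and outside the ring.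

Reaction energies are ranked with their signs, the more negative being the lower, and not ranked at 1.0 kcal/mol or less apart; what is compared throughout is the electronic reaction energy at B3LYP-D3(BJ)/def2-SVP; the same structures, those optimised in the gas phase, are used in both media; one definition serves both members: right-hand side less left-hand side, taken between the separate, relaxed molecules of the two sides.

In the gas phase, -31.8 kcal/mol is computed as the reaction energy of the methyl member, -37.9 kcal/mol as that of the cyanomethyl member; the difference comes to 6.1 kcal/mol, and the lower value belongs to the cyanomethyl member.

The methyl member has a reaction energy of -25.2 kcal/mol in a conductor-like polarizable continuum model of acetonitrile, the cyanomethyl member one of -31.5 kcal/mol: a difference of 6.3 kcal/mol, and the cyanomethyl member lies lower.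

The difference, the cyanomethyl member's reaction energy less the methyl member's, is itself a reaction energy: that of a formal exchange, the cyanomethyl member's reaction run forwards and the methyl member's run backwards.

Putting the conductor-like model of acetonitrile in place of the gas phase shifts the methyl member's reaction energy by +6.6 kcal/mol and the cyanomethyl member's by +6.4 kcal/mol; the difference between the two changes by 0.2 kcal/mol, from -6.1 kcal/mol to -6.3 kcal/mol.

For this class the count runs over 38 pairs, which draw on 36 reactions: this change of medium shifts a reaction energy by 4.8 kcal/mol and the difference within a pair by 1.6 kcal/mol, median sizes; in eight pairs out of ten the difference changes by at most 2.8 kcal/mol; a lower member is named in the gas phase in 31 pairs; in the conductor-like model of acetonitrile that member stays lower in 29, gives way in 1, and the call is too close in 1; that count includes this pair.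

In the case of one more pair from this class, take the difference as it stands in the gas phase and use that value in the conductor-like model of acetonitrile: eight pairs out of ten stay within 2.8 kcal/mol; the lower member stays the lower in 29 of 31 pairs that can be ranked; for a single reaction energy the median shift is 4.8 kcal/mol, two times the difference's 1.6 kcal/mol or more; the accuracy of the continuum model is not what these counts test.

Carried over unchanged, this pair's difference would be off by 0.2 kcal/mol, within the 2.8 kcal/mol allowed; the cyanomethyl member stays the lower member, in the gas phase and in the conductor-like model of acetonitrile.

How often such an estimate holds was counted on some computed cases of the class; for further cases it may hold less often.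

With the geometries unchanged, a better level, ωB97M-V/def2-TZVP, gives gas-phase reaction energies of -39.1 kcal/mol for the methyl member and -45.9 kcal/mol for the cyanomethyl member.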